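The two partners are ethene, `[CH2:5]=[CH2:6]`, and ethyl formate, `C[CH2:8][O:4][CH:3]=O`. In the ester, the formyl carbon C3 carries one hydrogen and a carbonyl oxygen and is joined through the ester oxygen O4 to C8. C8 in turn bears a methyl group and the hydrogen H8. Ethene offers two equivalent methylene ends, C5 and C6, with nothing else attached. The products are acetaldehyde, `C[CH:8]=[O:4]`, and propanal, `O=[CH:3][CH2:6][CH3:5]`.

Comparing the two sides of the equation shows what has to happen. The bond C5-H8 forms, and so does the bond C6-C3: the alkene takes up a hydrogen at one end and the formyl group at the other. The bond H8-C8 breaks and the bond C3-O4 breaks, which sets free the fragment made of C8 and O4. C8-O4 rises to a double bond and becomes the carbonyl group of acetaldehyde. C6-C5 drops to a single bond and becomes part of the chain of propanal. The atoms C5, C6, C3, O4, C8 and H8 follow one another in a closed loop, and at the transition state the reacting atoms form a ring of six atoms.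

Several things are left open by the drawing. How high is the barrier for moving a hydrogen and a formyl group at once? Where on the path does the transition state lie? Do the bonds change in one stage, and does the loss of the hydrogen from C8 go along with the making of the carbon-carbon bond?

A convention comes before the numbers: barriers are counted from the complex of the two partners; unless something else is named they are given in electronic energy, in the gas phase, at B3LYP-D3(BJ)/def2-SVP. For what concerns the bonds, the bond orders are of Wiberg's kind, in the IAO basis and the charges are IAO charges. The calculation finds a 54.4 kcal/mol barrier in electronic energy above the complex of the two partners at B3LYP-D3(BJ)/def2-SVP in the gas phase. With the second method on the same geometry the result is a 61.3 kcal/mol barrier in electronic energy above the complex of the two partners at ωB97M-V/def2-TZVP//B3LYP-D3(BJ)/def2-SVP in the gas phase. As for the position of the saddle point, the transition state lies at 44% of the stretch of the path in which the bonds change. On the course as a whole, the path has a single stage.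

Just beyond the top, the thing to look at is where H8 stands between C8 and C5, and what the two bonds at C3 are doing: 50% into the stretch of the path in which the bonds change, the electronic energy at B3LYP-D3(BJ)/def2-SVP in the gas phase stands at 52.5 kcal/mol above the complex of the two partners; C5-H8 is 1.19 Å long (bond order 0.70), C6-C3 is 1.86 Å long (0.62), H8-C8 is 1.55 Å long (0.25), C3-O4 is 1.54 Å long (0.68). On the pairing of hydrogen transfer and carbon-carbon bond making, along the path H8-C8 and C6-C3 change together.

What remains to inspect is the link between the formyl carbon and the ester oxygen, and the distance of H8 from its former carbon, near the product end of the stretch: 96% into the stretch of the path in which the bonds change, the electronic energy at B3LYP-D3(BJ)/def2-SVP in the gas phase stands at 15.6 kcal/mol above the complex of the two partners; C5-H8 is 1.10 Å long (bond order 0.93), C6-C3 is 1.55 Å long (0.96), H8-C8 is 2.00 Å long (0.03), C3-O4 is 2.02 Å long (0.15).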